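`C/[N:2]=[C:7](/N)[CH:8]=[C:9](C)C`

Let us start with the bonds, named by their atom labels. One new bond has to be made: C9-N2 forms. Nothing is cut outright. What we have on the board is `C/[N:2]=[C:7](/N)[CH:8]=[C:9](C)C`, and what we want to reach is `C[N:2]1[C:9](C)(C)[CH:8]=[C:7]1N`.

We read the chain as drawn. N2 carries a methyl group and is doubly bonded to C7. C7 also bears the amino group and is singly bonded to C8. C8 has one hydrogen and is doubly bonded to C9, and C9 carries two methyl groups. So N2, C7, C8 and C9 make a chain of four atoms with two double bonds, one at each end of it. When the two chain ends are joined, a ring of four atoms closes, and the double bonds have to move. C7-N2 drops to a single bond. C9-C8 drops to a single bond. C7-C8 rises to a double bond. In the product the amino group still stands on C7, now a ring carbon of the new double bond, and the two methyl groups stand on a C9 that has four single bonds.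

That leaves us with several open questions. Where on the path does the transition state lie? Do the four bond changes come in one go or in separate stages? How high is the climb? And how long is the new bond still at the end of the stretch?

We need conventions for this. On energies, what follows is electronic energy at B3LYP-D3(BJ)/def2-SVP in the gas phase wherever nothing else is named, with each barrier counted from the minimum at the reactant end of the path. On bonding, by bond order is meant the Wiberg bond order in the IAO basis, by charge the IAO charge.

We take the question of stages at once: along the path the bonds change in one stage.

Now we walk from the open chain toward the ring and keep our eyes on the gap between the two chain ends, where the ring of four reacting atoms is taking form. The calculation finds that at 49% of the stretch of the path in which the bonds change the electronic energy at B3LYP-D3(BJ)/def2-SVP in the gas phase is 57.1 kcal/mol above the minimum at the reactant end of the path, with C9-N2 at 2.19 Å (bond order 0.48). As for where the saddle point is, the transition state comes at 49% of the stretch of the path in which the bonds change. Judged by how far the bond changes have come, the transition state is central.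

So the height of the climb is settled by this same point: the calculation gives a barrier of 57.1 kcal/mol in electronic energy above the minimum at the reactant end of the path at B3LYP-D3(BJ)/def2-SVP in the gas phase. On the same geometry, a second calculation gives a barrier of 59.4 kcal/mol in electronic energy above the minimum at the reactant end of the path at ωB97M-V/def2-TZVP//B3LYP-D3(BJ)/def2-SVP in the gas phase.

Beyond the top, the thing to look at is again the distance between N2 and C9, and with it the energy that remains in a ring of four atoms at the close of the stretch. There the calculation finds that at 98% of the stretch of the path in which the bonds change the electronic energy at B3LYP-D3(BJ)/def2-SVP in the gas phase is 38.0 kcal/mol above the minimum at the reactant end of the path, with C9-N2 at 1.69 Å (bond order 0.86).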